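Student: What happens when this alkyne meets this sulfenic acid, and what margin do I keep on the barrier of a further step of its kind?

Tutor: Start with the groups at the reacting atoms in `FC(F)[C:1]#[CH:2].C[S:5][OH:9]>>C[S@:5]([C:1](C(F)F)=[CH2:2])=[O:9]`. On the alkyne `[CH:2]#[C:1]C(F)F`, C1 carries a difluoromethyl group and C2 carries its own hydrogen. In the sulfenic acid `C[S:5][OH:9]`, S5 carries a methyl group and O9, and O9 carries H9. As drawn, from left to right, this step is a syn addition of a sulfenic acid to an alkyne over five centres, giving the vinyl sulfoxide. H9 passes from O9 to C2: the O9-H9 bond breaks and the C2-H9 bond forms. The new C1-S5 bond joins sulfur to the carbon bearing the difluoromethyl group. The C2-C1 triple bond drops to a double bond, with C2 as a methylene end in `[CH2:2]=[C:1](C(F)F)[S@@:5](C)=[O:9]`. The link from sulfur to oxygen is drawn double in that product, and S5 is drawn as a stereocentre bearing methyl, C1 and O9. All barriers rest on electronic energies from B3LYP-D3(BJ)/def2-SVP; the zero of every barrier is the separated molecules; no structure was relaxed in a solvent model: each such model acts on the gas-phase geometries as they are. For this step a barrier of 2.6 kcal/mol in the gas phase stands beside one of 6.5 kcal/mol in a conductor-like polarizable continuum model of acetonitrile; the shift with the change of medium is +3.9 kcal/mol. Among the steps counted for the class, 338 in all, the median shift of the barrier is +3.0 kcal/mol; eight of ten lie between +2.3 kcal/mol and +3.7 kcal/mol; this step is one of the counted; it lies above that span. As for a further step of this class, the barrier in the gas phase plus 3.0 kcal/mol serves as the estimate of the one in the conductor-like model of acetonitrile; the margin on that is 0.7 kcal/mol (so far does the span reach from its median); the margin is on the shift alone, not on how true the continuum model is. On the present step 2.6 kcal/mol plus 3.0 kcal/mol comes out at 5.6 kcal/mol, and the calculation in the conductor-like model of acetonitrile has 6.5 kcal/mol, a distance of 0.9 kcal/mol, outside the margin; with nothing added the gap would be 3.9 kcal/mol.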